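`C[C:3](=[CH2:6])[O:5][CH2:7][C:1]#[C:2]c1ccc(Br)cc1>>C[C:3]([CH2:6][C:2](c1ccc(Br)cc1)=[C:1]=[CH2:7])=[O:5]`

`COC(=O)C[C:2]#[C:1][CH2:7][O:5][C:3](C)=[CH2:6]>>COC(=O)C[C:2]([CH2:6][C:3](C)=[O:5])=[C:1]=[CH2:7]`

The two reactions drawn here belong to one class: read from left to right, each is a propargyl Claisen-type [3,3]-sigmatropic rearrangement to an allene.

Both the 4-bromophenyl member and the (methoxycarbonyl)methyl member start from the same frame, an ether whose oxygen O5 links two carbon chains. On one side of O5 stands C3, which carries a methyl group and a double bond to the terminal methylene carbon C6. On the other side stands the methylene carbon C7, joined to C1, and C1 is tied to C2 by a triple bond. The reacting atoms C6, C3, O5, C7, C1 and C2 form a ring of six atoms at the transition state. In both reactions the new bond C6-C2 forms and O5-C7 breaks. In the same step C3-O5 rises to a double bond, C7-C1 rises to a double bond, C6-C3 drops to a single bond, and the triple bond C1-C2 becomes a double bond. The one group that is changed sits directly on C2, an atom that gains a bond. In the 4-bromophenyl member it is a six-carbon ring bound to C2, with bromine on the ring carbon opposite that bond; in the (methoxycarbonyl)methyl member it is a methylene carbon bound to C2 and to the carbonyl carbon of a methyl ester. Each product is a methyl ketone with C6 as the methylene carbon between C3 and C2, and its allene unit runs from C2 through C1 to the terminal methylene carbon C7.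

Each structure is the one optimised at B3LYP-D3(BJ)/def2-SVP, whatever the level of its energy; for either member a barrier is the height above the reactant at its lowest located minimum; the numbers compared are electronic energies in the gas phase; two barriers that lie 1.0 kcal/mol or less apart count as too close to call.

The barriers at M06-2X/def2-TZVP are 34.5 kcal/mol for the 4-bromophenyl member and 31.8 kcal/mol for the (methoxycarbonyl)methyl member: the two lie 2.7 kcal/mol apart, and the (methoxycarbonyl)methyl member has the lower barrier.

The 4-bromophenyl member comes to a barrier of 32.8 kcal/mol at ωB97M-V/def2-TZVP, the (methoxycarbonyl)methyl member to one of 30.1 kcal/mol, a gap of 2.7 kcal/mol with the (methoxycarbonyl)methyl member as the lower.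

The barriers move by -1.7 kcal/mol for the 4-bromophenyl member and by -1.7 kcal/mol for the (methoxycarbonyl)methyl member between M06-2X/def2-TZVP and ωB97M-V/def2-TZVP; the gap, the (methoxycarbonyl)methyl member's barrier less the 4-bromophenyl member's, stays at -2.7 kcal/mol: unchanged to the tenth.

With 100 pairs of 73 reactions of this class counted, a gap moves by 0.2 kcal/mol in the median where a barrier moves by 1.5 kcal/mol (sizes alone), and by 0.6 kcal/mol or less in eight pairs of ten; of the 78 pairs whose gap is called at M06-2X/def2-TZVP, the order at ωB97M-V/def2-TZVP is the same in 74, the reverse in none and too close to call in 4; this pair is one of those counted.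

When a further pair of the class is taken up, the gap at ωB97M-V/def2-TZVP is usually found within 0.6 kcal/mol of the gap at M06-2X/def2-TZVP; a barrier by itself moves by 1.5 kcal/mol in the median, at least twice as far as a gap (0.2 kcal/mol); these numbers leave aside how near either level comes to the truth.

The gap of this pair moves by 0.0 kcal/mol, which lies within the 0.6 kcal/mol that covers eight cases of ten; the pair's order holds: the (methoxycarbonyl)methyl member has the lower barrier at M06-2X/def2-TZVP and at ωB97M-V/def2-TZVP.

How often such an estimate holds was counted on some computed cases of the class; for further cases it may hold less often.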